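In the reactant `CCC(C)[C:9]1(C)[O:2][NH:7]1` three atoms make up a small ring: the carbon C9, the oxygen O2 and the nitrogen N7. C9 bears two alkyl groups outside the ring, a methyl group and a secondary butyl group. N7 bears one hydrogen, and O2 has the two ring atoms as its only neighbours. The product `CC[C@@H](C)/[C:9](C)=[NH+:7]\[O-:2]` is an open chain in which N7 is drawn with a positive formal charge and O2 with a negative one. Set side by side, the two drawings differ in two places. C9-O2 breaks, so the ring is gone in the product. C9-N7 rises to a double bond. The nitrogen and the oxygen are drawn singly bonded on both sides, and the N-H bond and both alkyl groups stand unchanged. The reacting atoms at the saddle point are therefore the three ring atoms themselves.

From the structures alone, the forecaster pictured the nitrogen lone pair pushing toward the carbon while the oxygen would keep both electrons of the breaking bond. The forecaster reasoned that the two alkyl groups on the carbon should stabilise the partial positive character developing there. It reasoned that this donation would bring the transition state down somewhat. The opening of the small ring was also expected to favour the product side. Against this, the forecaster argued that a nitrogen carrying only hydrogen would offer no further help. It thought that separating charge without a surrounding medium should keep the opening from being easy. For the geometry, the forecaster expected a carbon-oxygen bond that would be stretched but not severed.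

How long is the breaking bond at the saddle point? The calculation gives C9-O2 at 2.03 Å at the transition state. On this length: the forecast of 2.02 Å for C9-O2 came out 0.01 Å too short, which counts as a hit. A length says nothing of how much bonding remains, and for that a definition is needed: by bond order is meant the Wiberg bond order in the IAO basis, by charge the IAO charge, at B3LYP-D3(BJ)/def2-SVP on the data set's geometries. On that scale the calculation gives C9-O2 with a bond order of 0.41 at the transition state, and C9-O2 has made 88% of its change in bond order. The two other ring bonds appear as C9-N7 with a bond order of 1.32 and N7-O2 with a bond order of 1.00. How is the charge spread over the two atoms that part? The calculation puts a charge of 0.32 e on C9 and a charge of -0.55 e on O2. On the place of the saddle point between the two sides: this is a late transition state.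

The question of height remains, and it needs a convention: unless something else is named, an energy here is an electronic energy at B3LYP-D3/TZVP in the gas phase, and a barrier is counted from the reactant as the data set optimised it on its own. The RGD1 data set gives the energies, at B3LYP-D3/TZVP; ours, on the set's geometries, are the bond orders and charges, at B3LYP-D3(BJ)/def2-SVP; the set assigned the saddle point to this reaction with a trained classifier, and it reports no path followed from it at a DFT level. The data set lists this step in the opposite direction: the side told here as the reactant is the one that it lists as the product, and the barrier told here is counted from the data set's own energies of the saddle point and of that side. For the ring opening the calculation gives a 37.9 kcal/mol barrier in electronic energy at B3LYP-D3/TZVP in the gas phase (above the reactant as the data set optimised it on its own). On the height: the blind forecast of 32.0 kcal/mol for the barrier in electronic energy at B3LYP-D3/TZVP in the gas phase (above the reactant as the data set optimised it on its own) came out 5.9 kcal/mol too low. The comparison of the two sides comes out as a -11.0 kcal/mol reaction energy in electronic energy at B3LYP-D3/TZVP in the gas phase (between the molecules of the two sides, each as the data set optimised it on its own). For the closure of the open chain back to the three-membered ring the calculation gives a reverse barrier of 49.0 kcal/mol in electronic energy at B3LYP-D3/TZVP in the gas phase (above the product as the data set optimised it on its own).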